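Student: Which atoms and bonds change in `CSc1ccc([N:2]=[N+:8]=[N-:5])cc1.N#C[C:9](C#N)=[CH2:3]>>CSc1ccc([N:2]2[N:8]=[N:5][CH2:3][C:9]2(C#N)C#N)cc1`?

Tutor: The ring in which the bonds change holds five atoms: N2, N8, N5, C3 and C9.

The step drawn here, read from left to right, is a 1,3-dipolar cycloaddition of an azide to an alkene.

The left side shows two separate molecules. The azide, `CSc1ccc([N:2]=[N+:8]=[N-:5])cc1`, has a benzene ring with a methylsulfanyl group at one carbon and, para to it, the chain of N2, N8 and N5. As drawn, this chain has a formal positive charge on N8 and a formal negative charge on N5, and N2 is the nitrogen that carries the aryl ring. The alkene, `[CH2:3]=[C:9](C#N)C#N`, has its double bond between C9 and C3. C9 bears two cyano groups and has no hydrogen, whereas C3 is a methylene end.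

The right side shows one molecule, `CSc1ccc([N:2]2[N:8]=[N:5][CH2:3][C:9]2(C#N)C#N)cc1`, a triazoline with the aryl ring on N2 and no formal charges in its drawing. Two bonds are new on this side. N2-C9 forms, joining the aryl-bearing nitrogen to the carbon with the two cyano groups. N5-C3 forms, joining the terminal nitrogen of the azide chain to the methylene end. No bond breaks outright in the drawing. N2-N8 drops to a single bond, and C9-C3 drops to a single bond.

The two reaction energies told here are taken between the separate, relaxed molecules of the two sides, as the product side's energy less the reactant side's; the class is one in which two molecules become one; geometries, harmonic frequencies and energies are all computed at B3LYP-D3(BJ)/def2-SVP in the gas phase. This step's reaction energy: -16.5 kcal/mol in electronic energy, -13.6 kcal/mol with zero-point energy; the correction is +2.9 kcal/mol. Zero-point energy is what vibrations hold even at absolute zero; two molecules end as one, so free motion has turned into further vibrations, and the product side holds more zero-point energy. Over 22,029 computed steps of every class in which two molecules become one (up to 28 non-hydrogen atoms), the middle one of the corrections is +4.5 kcal/mol; four in five stay between +3.4 kcal/mol and +5.6 kcal/mol; where no class is known, add 4.5 kcal/mol to the electronic reaction energy and keep a margin of 1.1 kcal/mol. That count is mostly of cycloadditions, though, and a whole class of any kind can lie outside its margin. Counting this class alone, 636 steps give a median correction of +4.0 kcal/mol, four in five between +3.6 kcal/mol and +4.5 kcal/mol; this step's own correction lies under that range. Knowing the class sharpens the estimate: add 4.0 kcal/mol to the electronic reaction energy of a further step to reach the one with zero-point energy, margin 0.5 kcal/mol, that range's farthest reach from its median; such a margin covers the correction alone and says nothing of how accurate either reaction energy is. For this step the count of molecules alone leads to -12.0 kcal/mol, the calculation to -13.6 kcal/mol: a gap of 1.6 kcal/mol, outside the count's margin of 1.1 kcal/mol. With the class known, -16.5 kcal/mol plus 4.0 kcal/mol comes to -12.5 kcal/mol, which leaves 1.1 kcal/mol to the computed -13.6 kcal/mol, outside the class's margin of 0.5 kcal/mol; on this step the class's rule is the closer of the two.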